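On one side stands the nitrile oxide `N#Cc1cccc([C:8]#[N+:3][O-:9])c1`. Its carbon C8 carries a benzene ring with a cyano group in the meta position, and from C8 a short chain runs through N3, with its formal positive charge, to O9, with its formal negative charge. On the other side stands the alkyne `C[C:7]#[C:5]Br`. Its triple bond joins C5, which bears a bromine atom, to C7, which bears a methyl group. Neither alkyne carbon carries a hydrogen atom.

How can these two molecules join? The two ends of the chain, C8 and O9, must each bond to an alkyne carbon, and there are two ways of pairing them. Each way closes a five-membered ring made of C8, N3, O9 and the two alkyne carbons. One way forms C8-C5 and O9-C7, and this is the path named bromo-bearing carbon at carbon: `N#Cc1cccc([C:8]#[N+:3][O-:9])c1.C[C:7]#[C:5]Br>>C[c:7]1[o:9][n:3][c:8](-c2cccc(C#N)c2)[c:5]1Br`. The other way forms C8-C7 and O9-C5, and this is the path named bromo-bearing carbon at oxygen: `N#Cc1cccc([C:8]#[N+:3][O-:9])c1.C[C:7]#[C:5]Br>>C[c:7]1[c:8](-c2cccc(C#N)c2)[n:3][o:9][c:5]1Br`.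

Which alkyne carbon should bond to C8? The forecaster reasoned that C8 would be the acceptor end of the dipole. It reasoned that the new carbon-carbon bond would form at the alkyne carbon with the larger donor share. The forecaster argued that bromine and methyl would each push electron density onto the carbon remote from itself. The forecaster thought that the bromine lone pairs would be the stronger donors and that the methyl group would pull the other way more weakly. C7 would then seek C8, and C5 would be left to bond to O9. The forecaster judged that bromine would sit badly beside the aryl group on C8 and would belong at the oxygen end. The forecaster expected that the bromo-bearing carbon at oxygen path would have the lower barrier, and that it would lie below the other by a stated gap.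

Unless the sentence names something else, read every energy as electronic energy at ωB97M-V/def2-TZVP on geometries from B3LYP-D3(BJ)/def2-SVP in the gas phase and every barrier as measured from the separated molecules. The blind forecast that the bromo-bearing carbon at oxygen path would have the lower barrier does not hold: the barrier in electronic energy above the separated molecules at ωB97M-V/def2-TZVP//B3LYP-D3(BJ)/def2-SVP in the gas phase on the bromo-bearing carbon at oxygen path, 17.8 kcal/mol, is higher than that on the bromo-bearing carbon at carbon path, 15.1 kcal/mol. On the size of the gap, the blind forecast of 2.0 kcal/mol for the gap by which the bromo-bearing carbon at oxygen path would lie below the other, both barriers taken in electronic energy above the separated molecules at ωB97M-V/def2-TZVP//B3LYP-D3(BJ)/def2-SVP in the gas phase, came out 4.7 kcal/mol too large.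

What do the two saddle points look like? At each transition state the reacting atoms form a ring of five atoms. One optimised structure has 2.28 Å for C8-C5 and 2.32 Å for O9-C7 at the transition state of the bromo-bearing carbon at carbon path. Its rival has 2.27 Å for C8-C7 and 2.31 Å for O9-C5 at the transition state of the bromo-bearing carbon at oxygen path.

How far have the bonds come at these two points? One scale serves for this question: by bond order is meant the Wiberg bond order in the IAO basis, at B3LYP-D3(BJ)/def2-SVP. The calculation finds that the transition state is early in both paths. Within one of the two structures the forming bonds can be set against each other: at the transition state of the bromo-bearing carbon at oxygen path, C8-C7 and O9-C5 are about equally far along. Set beside each other, the two paths are about the same in the mean share of their change in bond order that the two forming bonds have made and the synchronicity, all at the transition state.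

What stands between the two paths, then? The bromo-bearing carbon at carbon path is favoured over the bromo-bearing carbon at oxygen path, of the paths computed. Put as a number, the barrier in electronic energy above the separated molecules at ωB97M-V/def2-TZVP//B3LYP-D3(BJ)/def2-SVP in the gas phase of the bromo-bearing carbon at carbon path lies 2.7 kcal/mol below that of the bromo-bearing carbon at oxygen path.

What of the two products? They are isomers with the same ring, and bromine and methyl have exchanged places on it. In one, bromine stands on the ring carbon bonded to C8 and methyl on the ring carbon bonded to O9; in the other, the two groups stand the opposite way round. Comparing the two ends of the reaction, the reaction energy in electronic energy between the separate, relaxed molecules of the two sides at ωB97M-V/def2-TZVP//B3LYP-D3(BJ)/def2-SVP in the gas phase on the bromo-bearing carbon at carbon path, -88.9 kcal/mol, is lower than that on the bromo-bearing carbon at oxygen path, -86.3 kcal/mol.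

One pair of barriers remains, from the method that supplied the geometries. The barrier in electronic energy above the separated molecules at B3LYP-D3(BJ)/def2-SVP in the gas phase on the bromo-bearing carbon at oxygen path, 14.4 kcal/mol, is higher than that on the bromo-bearing carbon at carbon path, 11.3 kcal/mol.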